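Notes to self. At the reactant end of the path every bond is still in place, and the molecule is `O=[c:6]1[o:8][c:1](-c2cccc(-c3ccc([N+](=O)[O-])cc3)c2)[n:2][s:3]1`. Its core is a five-membered ring with one sulfur, one nitrogen, one oxygen and two carbons. Going round it: C1 is bonded to N2 and O8, N2 to S3, S3 to C6, and C6 to O8. C6 also holds a carbonyl oxygen outside the ring. C1 carries a benzene ring, and that benzene ring bears a para-nitrophenyl group, meta to C1.

With labels on the reacting atoms, the step is `O=[N+]([O-])c1ccc(-c2cccc(-[c:1]3[o:8][c:6](=O)[s:3][n:2]3)c2)cc1>>O=[C:6]=[O:8].O=[N+]([O-])c1ccc(-c2cccc([C:1]#[N+:2][S-:3])c2)cc1`. As drawn, from left to right, this step is a loss of carbon dioxide from a 1,3,4-oxathiazol-2-one to a nitrile sulfide.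

Now compare the two sides atom by atom. C1-O8 breaks and S3-C6 breaks. Both bonds lie in the ring, and the ring is absent on the right-hand side. C6 and O8 leave with the carbonyl oxygen as carbon dioxide, where C6-O8 is drawn as a double bond. C1, N2 and S3 stay joined in a chain, with C1-N2 drawn as a triple bond, a positive charge on N2 and a negative charge on S3. The nitro group and both benzene rings are drawn alike on the two sides.

Conventions for these notes: the level is B3LYP-D3(BJ)/def2-SVP in the gas phase and the energies are given in electronic energy, unless something else is named; a barrier is counted from the minimum at the reactant end of the path. Also, the bond orders are of Wiberg's kind, in the IAO basis.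

The bonds to watch along the path are C1-O8 and S3-C6. 2% into the stretch of the path in which the bonds change, the electronic energy at B3LYP-D3(BJ)/def2-SVP in the gas phase stands at 6.0 kcal/mol above the minimum at the reactant end of the path; C1-O8 is 1.45 Å long (bond order 0.96), S3-C6 is 1.85 Å long (0.97).

Where does the transition state lie? The transition state comes at 49% of the stretch of the path in which the bonds change.

How high does the path go at that point? Computed, the path has a 34.2 kcal/mol barrier in electronic energy above the minimum at the reactant end of the path at B3LYP-D3(BJ)/def2-SVP in the gas phase. Beside it stands a 41.9 kcal/mol barrier in electronic energy above the minimum at the reactant end of the path at ωB97M-V/def2-TZVP//B3LYP-D3(BJ)/def2-SVP in the gas phase.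

Do C1-O8 and S3-C6 break together or one after the other? Along the path S3-C6 lags behind C1-O8. In numbers, C1-O8 is half changed at 33% of the stretch of the path in which the bonds change, and S3-C6 is half changed at 48% of that stretch.

And at the transition state itself, which of the two has come further? At the transition state, C1-O8 is further along than S3-C6.

How far have the two breaking bonds come there, going by bond order? The two breaking bonds have made 62% of their change in bond order at the transition state, on average: by that measure (under 40% early, over 60% late) it is late; where it lies on the way, in per cent of the stretch, is another measure.

The path runs in one stage.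

Back to the lengths and bond orders of C1-O8 and S3-C6. 50% into the stretch of the path in which the bonds change, the electronic energy at B3LYP-D3(BJ)/def2-SVP in the gas phase stands at 34.2 kcal/mol above the minimum at the reactant end of the path; C1-O8 is 2.06 Å long (bond order 0.26), S3-C6 is 2.21 Å long (0.50).

At 50% of that stretch the path is not yet at its end: the energy there lies 25.7 kcal/mol above the minimum at the product end of the path. The calculation finds a reaction energy in electronic energy between the minima at the two ends of the path at B3LYP-D3(BJ)/def2-SVP in the gas phase that comes to 8.5 kcal/mol. With the geometries unchanged, a better level, ωB97M-V/def2-TZVP, gives this step a reaction energy of +17.7 kcal/mol.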